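`COC(=O)C[C:1]#[N+:8][S-:2].O=C[CH:6]=[CH2:5]>>COC(=O)C[C:1]1=[N:8][S:2][C@H:6](C=O)[CH2:5]1`

`Fc1ccccc1[C:1]#[N+:8][S-:2].O=C[CH:6]=[CH2:5]>>O=C[C@H:6]1[S:2][N:8]=[C:1](c2ccccc2F)[CH2:5]1`

Each of the two reactions drawn here, read from left to right, is a 1,3-dipolar cycloaddition of a nitrile sulfide to an alkene.

The single change between the two reactions is the group on C1 of the nitrile sulfide. In the (methoxycarbonyl)methyl member that group is a methylene carbon bearing a methyl ester; in the 2-fluorophenyl member it is a benzene ring with a fluorine on the ring carbon next to the one bonded to C1. The varied group stands directly on a reacting atom. The remainder of the nitrile sulfide is alike in both members: C1 is triply bonded to N8, which carries the positive formal charge, and N8 is joined to S2, which carries the negative one. The alkene partner is also the same molecule, acrolein, with a terminal methylene C5 double-bonded to C6 and an aldehyde group on C6. Two bonds form in each reaction, C1-C5 and S2-C6, and none breaks as drawn. C5-C6 drops to a single bond, and C1-N8 is drawn as a double bond in the product. Each product is a five-membered ring of one sulfur, one nitrogen and three carbons. In it, C6 bears the aldehyde group, C5 is a ring methylene, and C1 still bears the varied group.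

Each structure is the one optimised at B3LYP-D3(BJ)/def2-SVP, whatever the level of its energy; the kind of energy and the medium stay the same throughout: electronic energy, in the gas phase; a gap is called only where it is larger than 1.0 kcal/mol; either member's barrier starts from the separated molecules. The barriers at M06-2X/def2-TZVP are 5.7 kcal/mol for the (methoxycarbonyl)methyl member and 6.9 kcal/mol for the 2-fluorophenyl member; the (methoxycarbonyl)methyl member's is the lower by 1.2 kcal/mol. For the (methoxycarbonyl)methyl member the barrier at ωB97M-V/def2-TZVP is 4.4 kcal/mol, for the 2-fluorophenyl member it is 5.7 kcal/mol; the (methoxycarbonyl)methyl member's is the lower by 1.3 kcal/mol. The change from M06-2X/def2-TZVP to ωB97M-V/def2-TZVP moves the (methoxycarbonyl)methyl member's barrier by -1.3 kcal/mol and the 2-fluorophenyl member's by -1.2 kcal/mol; the gap, the 2-fluorophenyl member's barrier less the (methoxycarbonyl)methyl member's, goes from +1.2 kcal/mol to +1.3 kcal/mol: a move of 0.1 kcal/mol. With 1,039 pairs of 586 reactions of this class counted, a single barrier moves by a median of 1.3 kcal/mol, the gap of a pair by a median of 0.3 kcal/mol, signs left aside; eight of ten gaps keep within 0.5 kcal/mol; 696 of the pairs have a gap that is called at M06-2X/def2-TZVP: at ωB97M-V/def2-TZVP the order is kept in 641 of these, turned round in none and too close to call in 55; this pair is one of those counted. As for a further pair of this class, the gap at M06-2X/def2-TZVP carries over to ωB97M-V/def2-TZVP as it is, within 0.5 kcal/mol in eight cases of ten; a barrier by itself moves by 1.3 kcal/mol in the median, at least twice as far as a gap (0.3 kcal/mol); how true either level is lies outside these numbers. This pair's own move of the gap, 0.1 kcal/mol, lies within the 0.5 kcal/mol of eight in ten; the (methoxycarbonyl)methyl member has the lower barrier at M06-2X/def2-TZVP and at ωB97M-V/def2-TZVP alike: the order holds.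

How often such an estimate holds was counted on some computed cases of the class; for further cases it may hold less often.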